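Two molecules stand at the start of all four paths discussed here: the dipole `C/[N+:3]([CH2-:6])=[CH:7]\[C:5](C)=O` and the alkene `C/[CH:1]=[CH:9]\CC#N`. The dipole has the atoms C6, N3 and C7 in a row, with N3 in the middle; C6 is a methylene end, and C7 holds the carbonyl carbon C5. The alkene has its double bond between C1 and C9, with a methyl group on C1 and a cyanomethyl group on C9. Each end of the dipole must take one alkene carbon, and there are two ways of pairing them. On paths 1 and 2, C7-C1 and C6-C9 form, as drawn for path 2: `C/[N+:3]([CH2-:6])=[CH:7]\[C:5](C)=O.C/[CH:1]=[CH:9]\CC#N>>C[N:3]1[CH2:6][C@@H:9](CC#N)[C@@H:1](C)[C@@H:7]1[C:5](C)=O`. On paths 3 and 4, C7-C9 and C6-C1 form, as drawn for path 3: `C/[N+:3]([CH2-:6])=[CH:7]\[C:5](C)=O.C/[CH:1]=[CH:9]\CC#N>>C[N:3]1[CH2:6][C@H:1](C)[C@H:9](CC#N)[C@@H:7]1[C:5](C)=O`. Within each pairing the two paths go by different names, with the methyl group on the alkene as reference: path 2 and path 4 are exo, path 1 and path 3 endo. On every path C1-C9 and N3-C7 each drop to a single bond. Path 2 leads to `CC(=O)[C@H]1[C@H](C)[C@H](CC#N)CN1C`, path 1 to `CC(=O)[C@@H]1[C@H](C)[C@H](CC#N)CN1C`, path 3 to `CC(=O)[C@H]1[C@@H](CC#N)[C@@H](C)CN1C` and path 4 to `CC(=O)[C@H]1[C@H](CC#N)[C@H](C)CN1C`, each a five-membered ring.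

Throughout, by bond order is meant the Wiberg bond order in the IAO basis, at B3LYP-D3(BJ)/def2-SVP. How far have the two new bonds come at each transition state? How high is each barrier? Do the four barriers set one path apart, or do some lie too close to separate?

Take path 2: C6-C9 at the transition state of path 2, 2.29 Å, is shorter than C7-C1, 2.43 Å. How far have these bonds come? C7-C1 stands at 27% of its change in bond order at the transition state of path 2, and C6-C9 stands at 34% of its change in bond order. For the energies, what follows is electronic energy at ωB97M-V/def2-TZVP on geometries from B3LYP-D3(BJ)/def2-SVP in the gas phase, with each barrier counted from the separated molecules, wherever nothing else is named. Path 2 has a 3.6 kcal/mol barrier in electronic energy above the separated molecules at ωB97M-V/def2-TZVP//B3LYP-D3(BJ)/def2-SVP in the gas phase on path 2.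

Path 1 makes the same two bonds under the name endo: C6-C9 at the transition state of path 1, 2.23 Å, is shorter than C7-C1, 2.49 Å. In the same terms, C7-C1 stands at 27% of its change in bond order at the transition state of path 1, and C6-C9 stands at 37% of its change in bond order. Path 1 has a 3.3 kcal/mol barrier in electronic energy above the separated molecules at ωB97M-V/def2-TZVP//B3LYP-D3(BJ)/def2-SVP in the gas phase on path 1.

Paths 3 and 4 pair the atoms the other way round. On the endo path of this pairing, C6-C1 at the transition state of path 3, 2.21 Å, is shorter than C7-C9, 2.53 Å. Bond by bond, C7-C9 stands at 24% of its change in bond order at the transition state of path 3, and C6-C1 stands at 37% of its change in bond order. Path 3 has a 4.0 kcal/mol barrier in electronic energy above the separated molecules at ωB97M-V/def2-TZVP//B3LYP-D3(BJ)/def2-SVP in the gas phase on path 3.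

The exo path of this pairing is path 4: C7-C9 at the transition state of path 4, 2.53 Å, is longer than C6-C1, 2.22 Å. Bond by bond again, C7-C9 stands at 24% of its change in bond order at the transition state of path 4, and C6-C1 stands at 36% of its change in bond order. Path 4 has a 2.3 kcal/mol barrier in electronic energy above the separated molecules at ωB97M-V/def2-TZVP//B3LYP-D3(BJ)/def2-SVP in the gas phase on path 4.

All four barriers are now in hand. Across the series the calculation finds a range of 1.7 kcal/mol between the lowest and the highest value of the barrier in electronic energy above the separated molecules at ωB97M-V/def2-TZVP//B3LYP-D3(BJ)/def2-SVP in the gas phase in the series. The comparison starts with path 1 and path 4: the barrier in electronic energy above the separated molecules at ωB97M-V/def2-TZVP//B3LYP-D3(BJ)/def2-SVP in the gas phase of path 1 and that of path 4 lie 0.9 kcal/mol apart, which counts as about the same. On this pair, path 4 and path 1 lie too close to name a winner. Path 4 stands beside path 2 in a further comparison: from path 4 to path 2 the barrier in electronic energy above the separated molecules at ωB97M-V/def2-TZVP//B3LYP-D3(BJ)/def2-SVP in the gas phase goes up by 1.3 kcal/mol, from 2.3 kcal/mol to 3.6 kcal/mol. Against path 3, from path 4 to path 3 the barrier in electronic energy above the separated molecules at ωB97M-V/def2-TZVP//B3LYP-D3(BJ)/def2-SVP in the gas phase goes up by 1.7 kcal/mol, from 2.3 kcal/mol to 4.0 kcal/mol. Between the two endo paths, the barrier in electronic energy above the separated molecules at ωB97M-V/def2-TZVP//B3LYP-D3(BJ)/def2-SVP in the gas phase on path 3, 4.0 kcal/mol, and that on path 1, 3.3 kcal/mol, are about the same. Between the two paths of the pairing that joins C7 to C1, the barrier in electronic energy above the separated molecules at ωB97M-V/def2-TZVP//B3LYP-D3(BJ)/def2-SVP in the gas phase on path 1, 3.3 kcal/mol, and that on path 2, 3.6 kcal/mol, are about the same.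

Where do the four transition states lie along their paths? The transition state is early in all four paths. The last question concerns the two ends of each path, the separated molecules and the finished ring. In rising order of the reaction energy in electronic energy between the separate, relaxed molecules of the two sides at ωB97M-V/def2-TZVP//B3LYP-D3(BJ)/def2-SVP in the gas phase: path 4, -62.5 kcal/mol; path 1, -61.1 kcal/mol, and path 2, -60.9 kcal/mol, and path 3, -60.9 kcal/mol, about the same.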